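Four bonds change in `[H]/N=[C:8](\C[CH3:5])[O:1]C>>N=[C:8]1C[CH2:5]1.C[OH:1]`. C5-C8 forms and O1-H5 forms, while C5-H5 breaks and C8-O1 breaks. Read off the drawing, the reactant `[H]/N=[C:8](\C[CH3:5])[O:1]C` is an open chain. C8 carries the imine nitrogen, the methoxy oxygen O1 and an ethyl group whose terminal carbon is C5. One methylene sits between C5 and C8, so a new bond between these two carbons closes a three-membered ring, the one drawn in `N=[C:8]1C[CH2:5]1`. The hydrogen H5 goes from the methyl carbon to the oxygen, and the methoxy group departs with it as methanol, `C[OH:1]`. The four reacting atoms, C5, H5, O1 and C8, make up a ring of four atoms at the transition state.

That leaves several things open. How stretched are the two breaking bonds at the saddle point, and how close have the two new partners come? Is the hydrogen shared between carbon and oxygen, or does it sit on one of them? And does the carbon ring close to the same degree as the methoxy group departs?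

The energies are electronic energies at B3LYP-D3/TZVP in the gas phase, each side as the set optimised it, each molecule on its own: the energies and the saddle point come from the RGD1 data set, which assigned the saddle point to this reaction with a trained classifier and reports no path followed from it at a DFT level. Ours are the bond orders (Wiberg, IAO basis) and the IAO charges, at B3LYP-D3(BJ)/def2-SVP on the set's geometries.

The optimised saddle point has lengths of 2.21 Å for C5-C8 and 1.10 Å for O1-H5 and 1.61 Å for C5-H5 and 2.29 Å for C8-O1 at the transition state. On the position of the hydrogen between its two partners, C5-H5 has made 66% of its change in bond order, and O1-H5 has made 63% of its change in bond order. Set side by side, at the transition state, C5-H5 and O1-H5 are about equally far along.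

Next comes the pair of bonds at C8. For the bond to the methoxy oxygen, C8-O1 has made 83% of its change in bond order at the transition state. For the ring closure, C5-C8 has made 19% of its change in bond order. In the comparison of these two, at the transition state, C5-C8 is less advanced than C8-O1. The hydrogen transfer can be held against the ring closure too: at the transition state, O1-H5 is further along than C5-C8.

Which side does the saddle point look like overall? The calculation finds that on average the four forming and breaking bonds stand at 58% of their change in bond order at the transition state, and the saddle point is central.

How high is the climb? The computed result is a barrier above the reactant that comes to 98.7 kcal/mol. For the two sides compared, the same data give a reaction energy that comes to 52.6 kcal/mol. The way back, from the cyclic imine and methanol, has a reverse barrier of 46.1 kcal/mol above the separate products.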